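`C[C:7](C#N)=[CH2:1].C[C:4](=[O:6])[O:9][OH:5]>>C[C@@:7]1(C#N)[CH2:1][O:5]1.C[C:4]([OH:6])=[O:9]`

`C[C:7](C)=[CH2:1].C[C:4](=[O:6])[O:9][OH:5]>>C[C:7]1(C)[CH2:1][O:5]1.C[C:4]([OH:6])=[O:9]`

One class holds both reactions shown: taken from left to right as drawn, either one is an epoxidation of an alkene by a peracid (the Prilezhaev reaction).

One group separates the two drawings: C7 carries a cyano group in the cyano member and a methyl group in the methyl member. On the left-hand side of each reaction stand an alkene, with its double bond between C1 and C7, and the peracid, in which O9 joins C4 to O5, H5 is bonded to O5, and O6 is the carbonyl oxygen on C4. On the right-hand side stand an epoxide and acetic acid. The epoxide has a three-membered ring. Its ring atoms are C1, C7 and O5. In both members, C1-O5, C7-O5 and H5-O6 form, while O5-H5 and O5-O9 break. C1-C7 drops to a single bond. C4-O6 drops to a single bond. O9-C4 rises to a double bond. The changed group stands directly on C7, an atom whose bonds change: on the left-hand side C7 is a carbon of the double bond, on the right-hand side a ring carbon bonded to O5. The group is next to C1 on both sides, and next to O5 on the right-hand side. C4, O6, O9 and H5 lie further off: they belong to the other molecule on both sides.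

Reactants and products keep the structures optimised at B3LYP-D3(BJ)/def2-SVP, at whichever level their energy is computed; a reaction energy is, for both members, the difference between the separate, relaxed molecules of the two sides, left-hand side subtracted from right-hand side; what is compared throughout is the electronic reaction energy in the gas phase; two reaction energies within 1.0 kcal/mol of each other are too close to call; otherwise the more negative one is named as the lower.

The cyano member has a reaction energy of -43.7 kcal/mol at B3LYP-D3(BJ)/def2-SVP, the methyl member one of -49.0 kcal/mol; the methyl member's reaction energy is the lower of the two, by 5.3 kcal/mol.

The cyano member's reaction energy at B3LYP-D3(BJ)/def2-TZVP amounts to -41.1 kcal/mol, the methyl member's to -46.4 kcal/mol; the difference comes to 5.3 kcal/mol, and the lower value belongs to the methyl member.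

On paper, the methyl member's reaction forwards and the cyano member's backwards add up to an exchange, whose energy is the methyl member's reaction energy less the cyano member's.

Between B3LYP-D3(BJ)/def2-SVP and B3LYP-D3(BJ)/def2-TZVP the shifts in reaction energy are +2.6 kcal/mol for the cyano member, +2.6 kcal/mol for the methyl member; the difference is -5.3 kcal/mol both times: unchanged to the tenth.

Within the class (570 counted pairs from 412 reactions), one reaction energy shifts by 2.9 kcal/mol and a pair's difference by 0.2 kcal/mol (median sizes); in eight pairs out of ten the difference changes by 0.5 kcal/mol at most; a lower member can be named at B3LYP-D3(BJ)/def2-SVP in 314 pairs: at B3LYP-D3(BJ)/def2-TZVP the same member is lower in 302, the other in none, and the call is too close in 12; that count includes this pair.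

Given a further pair from this class, take the difference at B3LYP-D3(BJ)/def2-TZVP to be its value at B3LYP-D3(BJ)/def2-SVP: within 0.5 kcal/mol of that value eight times out of ten; the lower member stays the lower in 302 of 314 pairs that can be ranked; single reaction energies are shifted at least twice as much, 2.9 kcal/mol against 0.2 kcal/mol in the median; the counts compare one setting with the other and give no verdict on either level.

The rule holds exactly here: the difference is the same to the tenth at both settings; at B3LYP-D3(BJ)/def2-SVP as at B3LYP-D3(BJ)/def2-TZVP, the lower reaction energy belongs to the methyl member.

How often such an estimate holds was counted on some computed cases of the class; for further cases it may hold less often.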